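The bonds to be broken in `O=[C:2]1[C@H:6]2[CH:8]=[C:7](C(F)(F)F)[C@@H:11]([O:1]1)[C:9](c1ncco1)=[CH:3]2>>O=[C:2]=[O:1].FC(F)(F)[c:7]1[cH:8][cH:6][cH:3][c:9](-c2ncco2)[cH:11]1` are C6-C2 and C11-O1, and no bond is made between atoms that were apart. The step drawn here, read from left to right, is a retro-Diels-Alder loss of carbon dioxide from the bicyclic adduct of a 2-pyrone and an alkyne. The reactant is one bicyclic molecule with two bridgehead carbons, C6 and C11, each carrying a hydrogen, and three bridges join them. One bridge is a lactone: C2, which bears the carbonyl oxygen, is bonded to C6 and to the ring oxygen O1, and O1 is bonded to C11. Another is the double bond C8-C7, with C8 carrying a hydrogen and bonded to C6, and C7 carrying the trifluoromethyl group and bonded to C11. The remaining bridge is the double bond C3-C9, with C3 carrying a hydrogen and bonded to C6, and C9 bonded to C11 and carrying an oxazole ring, attached through the oxazole carbon that lies between nitrogen and oxygen. Cleavage of C6-C2 and C11-O1 releases C2 with its two oxygens as carbon dioxide, in which O1-C2 rises to a double bond. The six carbons left behind form a new benzene ring: C6-C8, C6-C3, C7-C11 and C11-C9 gain double-bond character, while C8-C7 and C3-C9 lose their localised double-bond character. C6 and C11 now each bear a hydrogen as their one substituent outside the ring. One level throughout, B3LYP-D3(BJ)/def2-SVP, gas phase, geometries and harmonic frequencies included; in this class one molecule passes through the saddle point; each barrier is taken from the reactant at its lowest located minimum. A barrier with zero-point energy is the electronic barrier plus the change in the energy that vibrations retain at absolute zero. The electronic barrier of this step, 16.9 kcal/mol, becomes 15.0 kcal/mol with zero-point energy: the correction amounts to -1.9 kcal/mol. Four in five of 356 counted steps of the class show a correction from -1.9 kcal/mol to -1.5 kcal/mol, median -1.7 kcal/mol; this step's correction lies at the lower end of that range. The rule to carry over: electronic barrier less 1.7 kcal/mol gives the barrier with zero-point energy, within 0.2 kcal/mol for at least four in five counted steps. Checked on this step itself: 15.2 kcal/mol from the rule, 15.0 kcal/mol from the calculation, a distance of 0.2 kcal/mol, inside the margin.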